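`O=[C:2]=[C:6](F)F.CC[C:4]#[C:1]C[Si](C)(C)C`

Two bonds have to be made, C6-C1 and C2-C4, and the reaction as drawn is `O=[C:2]=[C:6](F)F.CC[C:4]#[C:1]C[Si](C)(C)C>>CC[C:4]1=[C:1](C[Si](C)(C)C)[C:6](F)(F)[C:2]1=O`. As drawn, from left to right, this step is a [2+2] cycloaddition of a ketene with an alkyne to a cyclobutenone. On the left stands difluoroketene, `O=[C:2]=[C:6](F)F`: C2 is the ketene carbon, double-bonded to oxygen and to C6, and C6 carries two fluorines. Its partner is an internal alkyne, `CC[C:4]#[C:1]C[Si](C)(C)C`, with a triple bond between C4 and C1. C4 bears an ethyl group, and C1 bears a methylene group that carries a trimethylsilyl group. On the right stands one molecule, `CC[C:4]1=[C:1](C[Si](C)(C)C)[C:6](F)(F)[C:2]1=O`, a cyclobutenone whose four ring atoms run C4, C1, C6, C2. The new bond C6-C1 joins the fluorine-bearing carbon of the ketene to the alkyne carbon with the trimethylsilylmethyl group. The new bond C2-C4 joins the carbonyl carbon of the ketene to the alkyne carbon with the ethyl group. No bond is gone entirely: C6-C2 drops to a single bond, and C4-C1 is a double bond in the ring, where the alkyne had a triple bond. The geometries come from B3LYP-D3(BJ)/def2-SVP and stay the same at both levels; each reaction energy is taken between the separate, relaxed molecules of the two sides; the comparison is of electronic energies in the gas phase. From B3LYP-D3(BJ)/def2-SVP to B3LYP-D3(BJ)/def2-TZVP this step's reaction energy goes from -79.3 kcal/mol to -72.2 kcal/mol: the reaction energy shifts by +7.1 kcal/mol. Over 108 counted steps of this class, the same change of level shifts the reaction energy by +7.3 kcal/mol in the median, by +6.0 kcal/mol to +9.0 kcal/mol in eight of ten; not among those counted, this step lies inside that span. For a further step in this class, add 7.3 kcal/mol to its reaction energy at B3LYP-D3(BJ)/def2-SVP to estimate the one at B3LYP-D3(BJ)/def2-TZVP; 1.7 kcal/mol is the margin, as far as that span reaches from the median; what the margin covers is the shift's spread among the counted steps, not the error of either level. On this step: -79.3 kcal/mol plus 7.3 kcal/mol gives -72.0 kcal/mol, against -72.2 kcal/mol at B3LYP-D3(BJ)/def2-TZVP; the difference, 0.2 kcal/mol, is inside the margin; if the 7.3 kcal/mol is left out, the gap comes to 7.1 kcal/mol.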